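`CN(C)C(=O)[C:5]1=[CH:3][CH2:2][O:9][S@:1](=O)[CH2:4]1`

A dimethylamide group sits on C5, the carbon bonded to both C4 and C3, in the reaction `CN(C)C(=O)[C:5]1=[CH:3][CH2:2][O:9][S@:1](=O)[CH2:4]1>>CN(C)C(=O)[C:5]([CH:3]=[CH2:2])=[CH2:4].O=[S:1]=[O:9]`.

The step drawn here, read from left to right, is a retro-hetero-Diels-Alder loss of sulfur dioxide from a sultine to a diene.

What is the molecule on the left? It is a six-membered ring, read round as C5, C3, C2, O9, S1 and C4. C5 and C3 share the one carbon-carbon double bond of the ring, and C3 bears a single hydrogen. C2 and C4 are both methylene carbons: C2 is bonded to the ring oxygen O9, and C4 is bonded to the sulfur S1. S1 is drawn with a defined configuration and carries, besides O9 and C4, a second oxygen outside the ring through a double bond.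

What stands on the right? There are two separate molecules, the open-chain diene `[CH2:2]=[CH:3][C:5](=[CH2:4])C(=O)N(C)C` and sulfur dioxide `O=[S:1]=[O:9]`. The diene ends in two methylene carbons, C4 and C2, with C5 and C3 between them. In sulfur dioxide, S1 is doubly bonded to each of its two oxygens, one of them O9.

Which bonds are gone, and which are new? C4-S1 breaks, and C2-O9 breaks, which parts the ring at two places. C4-C5 rises to a double bond, and C3-C2 rises to a double bond, while C5-C3 drops to a single bond. O9-S1 rises to a double bond.

One set of geometries, optimised at B3LYP-D3(BJ)/def2-SVP, serves both levels; reaction energies are differences between the separate, relaxed molecules of the two sides; all energies are electronic energies in the gas phase. This step's reaction energy reads 18.8 kcal/mol at B3LYP-D3(BJ)/def2-SVP and 7.0 kcal/mol at B3LYP-D3(BJ)/def2-TZVP; the shift is -11.8 kcal/mol. Over 326 counted steps of this class, the shift has its median at -10.8 kcal/mol; -11.6 kcal/mol to -10.1 kcal/mol holds eight of ten; among those counted, this step lies under that span. For a further step of this class, take 10.8 kcal/mol off the value at B3LYP-D3(BJ)/def2-SVP, and the result estimates that step's reaction energy at B3LYP-D3(BJ)/def2-TZVP, allowing 0.8 kcal/mol, that span's farthest reach from its median; it is the shift's spread that the margin measures: how near either level comes to the true value is another matter. Applied to this step, the rule turns 18.8 kcal/mol into 8.0 kcal/mol (less 10.8 kcal/mol); the calculation at B3LYP-D3(BJ)/def2-TZVP has 7.0 kcal/mol; the two values lie 1.0 kcal/mol apart, outside the margin.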